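`C[C@H:5]1[CH:2]=[C:7](C2OCCO2)[CH2:4][N:9]=[N:6]1`

You have two bonds to break here, C5-N6 and C4-N9, and you can read them off the reaction as drawn: `C[C@H:5]1[CH:2]=[C:7](C2OCCO2)[CH2:4][N:9]=[N:6]1>>C/[CH:5]=[CH:2]/[C:7](C1OCCO1)=[CH2:4].[N:9]#[N:6]`. The step drawn here, read from left to right, is a retro-Diels-Alder loss of dinitrogen from a 3,6-dihydropyridazine to a diene. What is the reactant? You are looking at a six-membered ring of C5, C2, C7, C4, N9 and N6, with one double bond at C2-C7 and another at N9-N6. What sits on these atoms? C5 carries a methyl group and one hydrogen and is a stereocentre as drawn, and C4 is a methylene carbon. C2 carries one hydrogen, and C7 carries a dioxolane ring, attached through the carbon between that ring's two oxygens. What do you get on the right? Two molecules: dinitrogen, made of N9 and N6, and an open-chain diene. Which bonds are made? N9-N6 rises to a triple bond, C5-C2 rises to a double bond and C7-C4 rises to a double bond, while C2-C7 drops to a single bond. The diene is drawn with the methyl group trans to C7 across C5-C2. A barrier is counted from the reactant at its lowest located minimum; the level is B3LYP-D3(BJ)/def2-SVP throughout, and the kind of energy is electronic; nothing was optimised in a solvent model: the gas-phase geometries are kept, and the energy in such a model is computed on them as they are. For this step the calculation gives a barrier of 8.8 kcal/mol in the gas phase and of 11.0 kcal/mol in a conductor-like polarizable continuum model of acetonitrile, a shift of +2.2 kcal/mol with the change of medium. Among the steps counted for the class, 345 in all, this change of medium moves the barrier by +1.9 kcal/mol in the median; +0.8 kcal/mol to +2.3 kcal/mol covers eight of ten steps; this step, itself counted, lies within that span. Where a further step of this class comes in, the barrier in the conductor-like model of acetonitrile is estimated as the one in the gas phase plus 1.9 kcal/mol, the margin being 1.1 kcal/mol (so far does the span reach from its median); the margin is as wide as the shift scatters in the class and says nothing of a model's accuracy; at 1.1 kcal/mol the margin is over half of the median's 1.9 kcal/mol: the rule says which way the barrier shifts rather than how far. With this step's own numbers the rule reads 8.8 kcal/mol plus 1.9 kcal/mol, or 10.7 kcal/mol, beside 11.0 kcal/mol computed in the conductor-like model of acetonitrile, and that leaves 0.3 kcal/mol, inside the margin; the barrier in the gas phase, left as it is, lies 2.2 kcal/mol from the value computed in the conductor-like model of acetonitrile.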